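Let us start with the bonds that have to be made and broken between the labelled atoms of `CC(C)(C)/[CH:1]=[C:3](\C)[C:9](=[OH+])[CH:4]=[CH2:7]>>CC(C)(C)[C@@H:1]1[CH2:7][CH+:4][C:9](O)=[C:3]1C`. As drawn, from left to right, this step is a Nazarov cyclisation.

What has to be made? One new bond, C7-C1, which joins the two outer ends of the chain. What has to be broken? As drawn, no bond is lost outright: C7-C4 drops to a single bond, and C3-C1 drops to a single bond.

What do you have at the start? The reactant is an open chain, a ketone protonated on its oxygen. C9 carries that oxygen, drawn with a double bond to C9, one hydrogen and the positive charge. Two alkene arms flank C9. On one side stands C4, with one hydrogen and a double bond to C7, a bare methylene end. On the other side stands C3, with a methyl group and a double bond to C1. C1 bears one hydrogen and a tert-butyl group. In the drawing, that tert-butyl group lies across the double bond from C9, on the same side as the methyl group on C3.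

And what is new in the product? A five-membered ring of C1, C7, C4, C9 and C3. C1 is now a stereocentre with its hydrogen and its tert-butyl group, and C7 is a ring methylene. The positive charge is drawn on C4, C9 bears a hydroxyl group, and the ring double bond runs from C9 to C3, which keeps its methyl group.

On geometries from B3LYP-D3(BJ)/def2-SVP throughout: electronic energies in the gas phase, with barriers from the reactant at its lowest located minimum. The barrier of this step: 13.7 kcal/mol at M06-2X/def2-TZVP; 13.4 kcal/mol at ωB97M-V/def2-TZVP; the move, -0.3 kcal/mol. Over 73 steps of the class, computed alike, that change has a median of -0.7 kcal/mol; its middle eight tenths run from -1.6 kcal/mol to -0.3 kcal/mol: this step lies at the upper edge of that span. Add the class's median to a barrier at M06-2X/def2-TZVP: in eight of ten or more of these steps the sum lay within 0.9 kcal/mol of the barrier at ωB97M-V/def2-TZVP; on a next step of the class allow for as much. For this step too the sum came within the allowance: 13.0 kcal/mol, 0.4 kcal/mol from its barrier at ωB97M-V/def2-TZVP; taken as it is, the barrier at M06-2X/def2-TZVP misses that at ωB97M-V/def2-TZVP by 0.3 kcal/mol; this step is itself among the 73 steps counted.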